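`CO[C:1]([O:5][C@H:2](c1ccc(Br)cc1)[CH:6]=[CH2:3])=[CH2:4]`

The ring in which the bonds change has six atoms, C4, C1, O5, C2, C6 and C3 in that order, and the transition state has the shape of a chair. In the reactant `[CH2:3]=[CH:6][C@H:2]([O:5][C:1](=[CH2:4])OC)c1ccc(Br)cc1`, C1 carries the methoxy group and a double bond to C4, while C2 carries the bromophenyl ring and is joined through C6 to the vinyl end C3. C4-C3 forms and O5-C2 breaks. C1-O5 rises to a double bond and C2-C6 rises to a double bond. C4-C1 drops to a single bond and C6-C3 drops to a single bond. The result is the ester `COC(=O)CC/C=C/c1ccc(Br)cc1`.

How high is the barrier of this step? From which minimum is it counted? How far does the number move with the level of theory, and how far with the medium? Barriers are counted from the reactant at its lowest located minimum; unless something else is named they are given in electronic energy, in the gas phase, at ωB97M-V/def2-TZVP//B3LYP-D3(BJ)/def2-SVP. For this rearrangement the calculation finds a barrier of 22.9 kcal/mol in electronic energy above the reactant at its lowest located minimum at ωB97M-V/def2-TZVP//B3LYP-D3(BJ)/def2-SVP in the gas phase.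

Only one molecule takes part, so every starting point is a minimum of that molecule. The path through the saddle point has a minimum at its reactant end, which serves as a starting point of its own. Counted from there, the same saddle point stands at a barrier of 19.3 kcal/mol in electronic energy above the minimum at the reactant end of the path at ωB97M-V/def2-TZVP//B3LYP-D3(BJ)/def2-SVP in the gas phase.

The level of theory comes next. Keeping the structures of the saddle point and of the minima on both sides as B3LYP-D3(BJ)/def2-SVP gave them, the barrier in electronic energy above the reactant at its lowest located minimum in the gas phase is 17.6 kcal/mol at B3LYP-D3(BJ)/def2-SVP, 15.7 kcal/mol at B3LYP-D3(BJ)/6-31G(d), 18.7 kcal/mol at PBE0-D3(BJ)/def2-TZVP and 22.9 kcal/mol at ωB97M-V/def2-TZVP. Two of these values can be set against the level of the geometry. For the first, in electronic energy in the gas phase, the change from B3LYP-D3(BJ)/def2-SVP to B3LYP-D3(BJ)/6-31G(d)//B3LYP-D3(BJ)/def2-SVP lowers the barrier, counted from the reactant at its lowest located minimum, by 1.9 kcal/mol. For the second, in electronic energy in the gas phase, the change from B3LYP-D3(BJ)/def2-SVP to PBE0-D3(BJ)/def2-TZVP//B3LYP-D3(BJ)/def2-SVP raises the barrier, counted from the reactant at its lowest located minimum, by 1.2 kcal/mol.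

The last variable is the medium, with two continuum models for each of two solvents. With the first solvent, going from the gas phase to a conductor-like polarizable continuum model of acetonitrile at B3LYP-D3(BJ)/def2-SVP, in electronic energy, lowers the barrier, counted from the reactant at its lowest located minimum, by 1.2 kcal/mol. In the other model of that solvent, going from the gas phase to the SMD (solvation model based on density) continuum model of acetonitrile at B3LYP-D3(BJ)/def2-SVP, in electronic energy, lowers the barrier, counted from the reactant at its lowest located minimum, by 1.1 kcal/mol. With the second solvent, going from the gas phase to a conductor-like polarizable continuum model of toluene at B3LYP-D3(BJ)/def2-SVP, in electronic energy, moves the barrier, counted from the reactant at its lowest located minimum, by 0.7 kcal/mol, which counts as about the same. Its other model completes the series: going from the gas phase to the SMD (solvation model based on density) continuum model of toluene at B3LYP-D3(BJ)/def2-SVP, in electronic energy, moves the barrier, counted from the reactant at its lowest located minimum, by 0.8 kcal/mol, which counts as about the same.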